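Start with the groups on and next to the reacting atoms in this reaction: `CC(=O)/[CH:4]=[N+:6](/C)[O-:2].COC[C:9]#[CH:1]>>COC[C:9]1=[CH:1][C@@H:4](C(C)=O)[N:6](C)[O:2]1`. The step drawn here, read from left to right, is a 1,3-dipolar cycloaddition of a nitrone to an alkyne. What does the nitrone carry? C4 bears an acetyl group and one hydrogen, and a double bond joins it to N6. N6 carries a positive formal charge and a methyl group, and O2, with a negative formal charge, is bonded to N6 alone. The carbonyl carbon of the acetyl group stands right next to C4. And the alkyne? It is terminal: C1 bears one hydrogen, and C9 bears a methoxymethyl group, a methylene joined through an oxygen to a methyl group. The ether oxygen of that group is one carbon away from C9. Which atoms meet? C4 meets C1, and O2 meets C9, so two bonds form: C4-C1 and O2-C9. In the same step, C4-N6 drops to a single bond. C1-C9, a triple bond as drawn in the alkyne, is a double bond in the product. What is new in the product? It has a five-membered ring of O2, C9, C1, C4 and N6, and both formal charges are gone. C4 now bears the acetyl group, a hydrogen, C1 and N6, and it is a stereocentre, drawn as one configuration. C9 now bears O2 beside its methoxymethyl group. Both barriers are electronic energies in the gas phase, counted from the separated molecules, on geometries from B3LYP-D3(BJ)/def2-SVP. This step's barrier reads 13.9 kcal/mol at B3LYP/def2-SVP and 6.2 kcal/mol at B3LYP-D3(BJ)/def2-SVP, a move by -7.7 kcal/mol. In its class, 194 steps computed alike, the same change comes to -7.7 kcal/mol in the median and to between -9.1 kcal/mol and -6.1 kcal/mol in eight of ten: this step lies inside that span. In eight of ten or more of these steps the class's median, added to the barrier at B3LYP/def2-SVP, gave the barrier at B3LYP-D3(BJ)/def2-SVP to within 1.6 kcal/mol: on a next step of the class computed alike allow for that much. For this step the sum is 6.2 kcal/mol and the barrier at B3LYP-D3(BJ)/def2-SVP 6.2 kcal/mol: 0.0 kcal/mol apart, within the allowance.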